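A: Here is the step as drawn: `[c:8]1([O-:6])cc2c(occ2-c2ccccc2)cc1.[CH2:2](C=C)[Br:3]>>c1cccc(c1)-c1c2c(cc[c:8](c2)[O:6][CH2:2]C=C)oc1.[Br-:3]`. O6 carries the negative charge and sits on C8, a ring carbon. The fused ring system of the substrate also bears a phenyl group, on its five-membered ring. In the allyl bromide, C2 is a methylene carbon that carries Br3, and the vinyl group stands next to it.

B: Which bonds have to change?

A: The O6-C2 bond forms and the C2-Br3 bond breaks. The step is an SN2 attack on an alkyl halide by an aryloxide.

B: That leaves several open questions. How long are those two bonds at the saddle point, and which of them has come further? Does O6-C8, drawn single on both sides, change as well? Which partner gives electrons, and what is the barrier? Take the lengths first, and give me the breaking bond in the reactant.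

A: The calculation shows a C2-Br3 distance of 1.98 Å at the reactant end of the path. For the two reacting bonds, the computed structure has an O6-C2 separation of 2.13 Å and C2-Br3 at 2.41 Å at the saddle.

B: And the new bond in the product?

A: There the computed structure has O6-C2 at 1.45 Å in the path's last minimum.

B: How far has each bond changed at the saddle point?

A: For this question, GFN2-xTB provided both the charges and the Wiberg bond orders. The two reacting bonds show an O6-C2 bond order of 0.25 in the transition structure beside a C2-Br3 bond order of 0.50.

B: What about the bond between O6 and the ring?

A: That one shows an O6-C8 bond order of 1.32.

B: Which way does the charge go between the two partners?

A: The substrate has given up charge at the transition state, and the allyl bromide has taken up charge at the transition state.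

B: Now the energy. How high is this step?

A: Behind both geometries and energies stands a neural network potential named OrbMol v2. For the energy, the zero is the partners' complex, with gas-phase free energy (low modes after Grimme, 1 atm and 298 K), unless noted. This step has a barrier of 9.8 kcal/mol. The barrier is that of a single starting conformer. The potential approximates ωB97M-V in def2-TZVPD.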